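`C[C:2]#[N+:6][CH2-:9].COC(=O)C[N:7]=[CH2:3]`

Two bonds have to be made in this step, C2-C3 and C9-N7, in the reaction `C[C:2]#[N+:6][CH2-:9].COC(=O)C[N:7]=[CH2:3]>>COC(=O)C[N:7]1[CH2:9][N:6]=[C:2](C)[CH2:3]1`. None is drawn as breaking. C3-N7 is drawn double in the imine and single in the product: it drops to a single bond.

As drawn, from left to right, this step is a 1,3-dipolar cycloaddition of a nitrile ylide to an imine.

The nitrile ylide `[CH2-:9][N+:6]#[C:2]C` carries a methyl group on C2, and C2 is joined to N6 by a triple bond. N6 bears the formal positive charge, and the methylene end C9, bonded to N6, bears the formal negative charge. In the imine `[CH2:3]=[N:7]CC(=O)OC`, C3 is a methylene end doubly bonded to N7, and N7 carries a side chain: one methylene unit leading to the methyl ester group. The new bonds join C2 to C3 and C9 to N7, so the three atoms C2, N6 and C9 of the ylide meet the two atoms C3 and N7 of the imine. The product `COC(=O)C[N:7]1[CH2:9][N:6]=[C:2](C)[CH2:3]1` holds a ring of five atoms and no formal charges. Its ring contains a carbon-nitrogen double bond where the ylide had the triple bond, and the methyl group and the ester side chain remain as substituents. Reading round the ring from N7 gives C9, N6, C2 and C3, with C3 bonded back to N7.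

Three matters stay open: where the transition state lies, how high it stands, and how far the bond changes have come there. Two conventions come in here. What follows is electronic energy at B3LYP-D3(BJ)/def2-SVP in the gas phase, with each barrier counted from the complex of the two partners, wherever nothing else is named. The charges are IAO charges and the bond orders are of Wiberg's kind, in the IAO basis. The path runs in one stage.

Where does the transition state lie? The transition state is reached at 43% of the stretch of the path in which the bonds change. How high does it stand? The calculation gives a barrier that comes to 6.4 kcal/mol above the complex of the two partners, in electronic energy at B3LYP-D3(BJ)/def2-SVP in the gas phase. Beside it stands a barrier that comes to 8.0 kcal/mol above the complex of the two partners, in electronic energy at ωB97M-V/def2-TZVP//B3LYP-D3(BJ)/def2-SVP in the gas phase. How far have the bond changes come at that point? Judged by how far the bond changes have come at the transition state, 25% on average (under 40% early, over 60% late), the transition state is early; the per cent of the stretch says where it lies on the way, which is another measure.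

The atoms to look at along the path are C2 with C3, and C9 with N7. 49% of the way along the stretch of the path in which the bonds change, the electronic energy at B3LYP-D3(BJ)/def2-SVP in the gas phase lies 6.1 kcal/mol above the complex of the two partners; C2-C3 measures 2.16 Å (bond order 0.39), C9-N7 measures 2.47 Å (0.25). The same atom pairs, C2 with C3 and C9 with N7, are the ones to read again. 98% of the way along that stretch, the energy lies at -45.8 kcal/mol; C2-C3 measures 1.57 Å (bond order 0.96), C9-N7 measures 1.71 Å (0.88). The path goes on beyond the point at 98% of that stretch: the energy there is still 12.9 kcal/mol above the minimum at the product end of the path. The step has a reaction energy that comes to -58.7 kcal/mol between the minima at the two ends of the path, in electronic energy at B3LYP-D3(BJ)/def2-SVP in the gas phase. On the same geometries the more reliable ωB97M-V/def2-TZVP gives this step a reaction energy of -66.7 kcal/mol.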